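The bonds to be made and broken can be read from the drawing, `COC(=O)O[C:9]1=[CH:5][C@@:2](C)([C:3](=O)OC)[CH:1]=[CH:8]1>>COC(=O)O[C:9]1=[CH:8][C@H:1]([C:3](=O)OC)[C:2](C)=[CH:5]1`: C3-C1 forms and C3-C2 breaks. The ring has five carbons, C9, C5, C2, C1 and C8. C2 carries the methyl group and also C3, the carbonyl carbon of the ester group; C1 carries a hydrogen; C9 carries the carbonate oxygen. In the product C3 stands on C1 and the methyl group stays on C2. Within the ring, C2-C5 rises to a double bond, C8-C9 rises to a double bond, C1-C8 drops to a single bond and C9-C5 drops to a single bond.

The step drawn here, read from left to right, is a [1,5]-sigmatropic shift of an acyl group around a cyclopentadiene ring.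

How high is the saddle point between these two structures? How does that height depend on the kind of energy quoted, and from which minimum is it counted?

Unless something else is named, an energy here is an electronic energy at ωB97M-V/def2-TZVP on geometries from B3LYP-D3(BJ)/def2-SVP in the gas phase, and a barrier is counted from the reactant at its lowest located minimum. For the passage of C3 from C2 to C1, the calculation gives a barrier in electronic energy above the reactant at its lowest located minimum at ωB97M-V/def2-TZVP//B3LYP-D3(BJ)/def2-SVP in the gas phase that comes to 31.2 kcal/mol.

The kinds of energy can now be taken in turn, starting from this bare electronic energy. With zero-point energy, the same saddle point stands at a barrier in electronic energy with zero-point energy above the reactant at its lowest located minimum at ωB97M-V/def2-TZVP//B3LYP-D3(BJ)/def2-SVP in the gas phase that comes to 29.8 kcal/mol. Going from electronic energy to electronic energy with zero-point energy at B3LYP-D3(BJ)/def2-SVP in the gas phase lowers the barrier, counted from the reactant at its lowest located minimum, by 1.4 kcal/mol. Enthalpy is the next entry, with a barrier in enthalpy above the reactant at its lowest located minimum at ωB97M-V/def2-TZVP//B3LYP-D3(BJ)/def2-SVP in the gas phase that comes to 29.7 kcal/mol. Free energy comes then, with a barrier in free energy (harmonic, 1 atm) above the reactant at its lowest located minimum at ωB97M-V/def2-TZVP//B3LYP-D3(BJ)/def2-SVP in the gas phase that comes to 30.9 kcal/mol. Going from electronic energy to free energy (harmonic, 1 atm) at B3LYP-D3(BJ)/def2-SVP in the gas phase moves the barrier, counted from the reactant at its lowest located minimum, by 0.3 kcal/mol, which counts as about the same.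

The treatment of low modes after Grimme gives each vibration an entropy between that of a harmonic oscillator and that of a free rotor, with softer vibrations placed closer to the rotor, while zero-point energy and enthalpy stay harmonic. Under this treatment the calculation has a barrier in free energy (low modes after Grimme, 1 atm) above the reactant at its lowest located minimum at ωB97M-V/def2-TZVP//B3LYP-D3(BJ)/def2-SVP in the gas phase that comes to 30.2 kcal/mol. The standard state is the remaining choice. With harmonic vibrations, the change of standard state yields a barrier in free energy (harmonic, 1 M) above the reactant at its lowest located minimum at ωB97M-V/def2-TZVP//B3LYP-D3(BJ)/def2-SVP in the gas phase that comes to 30.9 kcal/mol. With the treatment after Grimme, it yields a barrier in free energy (low modes after Grimme, 1 M) above the reactant at its lowest located minimum at ωB97M-V/def2-TZVP//B3LYP-D3(BJ)/def2-SVP in the gas phase that comes to 30.2 kcal/mol.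

From where does the count begin? The left side of the drawing holds one molecule, so no pair of partners enters the question. The minimum at the reactant end of the path offers a starting point of its own. Counted from there, the saddle point stands at a barrier in electronic energy above the minimum at the reactant end of the path at ωB97M-V/def2-TZVP//B3LYP-D3(BJ)/def2-SVP in the gas phase that comes to 30.9 kcal/mol.

Where does the step lead? The path ends in a reaction energy in electronic energy between the minima at the two ends of the path at B3LYP-D3(BJ)/def2-SVP in the gas phase that comes to -2.8 kcal/mol. The step shows a reaction energy in electronic energy between the minima at the two ends of the path at ωB97M-V/def2-TZVP//B3LYP-D3(BJ)/def2-SVP in the gas phase that comes to -1.9 kcal/mol.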